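The forecaster saw the drawn structures and the list of bonds that change, along with the level and the medium. It saw no energy, no length and no charge from the calculation. The step in front of it was this: `CC[C:3](CC=O)([CH2:9]C)[Se@:7](C)=[O:1]>>CC/[C:3](CC=O)=[CH:9]\C.C[Se:7][OH:1]`. The step drawn here, read from left to right, is a selenoxide syn elimination.

Read the left side of the drawing carefully. C3 carries an ethyl group, a two-carbon chain ending in an aldehyde, Se7 and C9. C9 belongs to a second ethyl group: it carries a methyl group and two hydrogens, one of them H9. Se7 carries a methyl group and O1, drawn with a double bond. On the right side, the former H9 is bonded to O1, O1 is still bonded to Se7, and C3 and C9 are joined by a double bond. The bookkeeping is plain: H9-O1 forms, H9-C9 breaks, C3-Se7 breaks, Se7-O1 drops to a single bond, and C9-C3 rises to a double bond. The aldehyde is drawn alike on both sides.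

From these structures the forecaster reasoned that O1 would take H9 from C9 while C3-Se7 would break, all in one concerted movement. It reasoned that a step inside one molecule with no net charge should need no great climb. It thought that the trisubstituted alkene should ease the barrier somewhat. It expected the aldehyde chain to count only marginally. For the geometry, the forecaster pictured H9-C9 and C3-Se7 both stretched partway at the top of the climb. It expected selenium to stay fairly close to C3, and it expected the alkene to be still unfinished there. The forecaster concluded that the transition state would be central.

Now the height of the climb. For the energies, what follows is electronic energy at ωB97M-V/def2-TZVP on geometries from B3LYP-D3(BJ)/def2-SVP in the gas phase, with each barrier counted from the minimum at the reactant end of the path, wherever nothing else is named. One set of structures, the saddle point and the minima on both sides as optimised at B3LYP-D3(BJ)/def2-SVP, gives a barrier in electronic energy above the minimum at the reactant end of the path in the gas phase of 15.5 kcal/mol at B3LYP-D3(BJ)/def2-SVP, 17.4 kcal/mol at B3LYP/6-31G(d), 23.3 kcal/mol at M06-2X/def2-TZVP, 21.0 kcal/mol at ωB97X-D/def2-SVP and 24.1 kcal/mol at ωB97M-V/def2-TZVP. The blind forecast of 22.0 kcal/mol for the barrier in electronic energy above the minimum at the reactant end of the path at ωB97M-V/def2-TZVP//B3LYP-D3(BJ)/def2-SVP in the gas phase lies 2.1 kcal/mol under the calculated value.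

For the balance of the whole step, the calculation arrives at a reaction energy of -11.7 kcal/mol at ωB97M-V/def2-TZVP//B3LYP-D3(BJ)/def2-SVP in the gas phase, in electronic energy, between the minima at the two ends of the path. The path has a single stage. On the choice of medium, the barrier, counted from the reactant at its lowest located minimum, rises by 1.1 kcal/mol on the way from the gas phase into the SMD (solvation model based on density) continuum model of toluene, at B3LYP-D3(BJ)/def2-SVP, in electronic energy. The barrier, counted from the reactant at its lowest located minimum, rises by 2.5 kcal/mol on the way from the gas phase into the SMD (solvation model based on density) continuum model of acetonitrile, at B3LYP-D3(BJ)/def2-SVP, in electronic energy.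

Next come the bonds themselves. The bond that gives up its hydrogen starts with H9-C9 at 1.10 Å at the reactant end of the path, and the saddle point has H9-C9 at 1.30 Å at the transition state. The forecast of 1.35 Å for H9-C9 is 0.05 Å longer than the calculated value and counts as a hit.

On the selenium side, the optimised reactant has C3-Se7 at 2.07 Å at the reactant end of the path, against C3-Se7 at 2.57 Å at the transition state. The forecast of 2.45 Å for C3-Se7 is 0.12 Å shorter than the calculated value and counts as a hit.

The bond receiving the hydrogen shows H9-O1 at 1.30 Å, and the calculation ends with H9-O1 at 0.98 Å at the product end of the path.

Lengths need a second measure: bond orders are Wiberg bond orders in the IAO basis and charges are IAO charges, at B3LYP-D3(BJ)/def2-SVP. How far has each bond come at the top? The bond order of H9-C9 at the transition state, 0.50, is larger than that of C3-Se7, 0.40. The incoming bond stands at a bond order of 0.39 for H9-O1 at the transition state, and the alkene bond shows a bond order of 1.28 for C9-C3.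

Then the charges, atom by atom. The selenium centre has 1.07 e on Se7 at the reactant end of the path, against 0.69 e on Se7 at the transition state. The oxygen has -0.89 e on O1 at the reactant end of the path, against -0.73 e on O1 at the transition state. The migrating hydrogen has 0.11 e on H9 at the reactant end of the path, against 0.23 e on H9 at the transition state.

Last comes the shape of the saddle point. H9-O1 has covered 49% of the way to its product bond order. H9-C9 has covered 47% of the way to its product bond order. C3-Se7 has covered 49% of the way to its product bond order. On average the three forming and breaking bonds stand at 48% of their change in bond order, with a synchronicity of 0.99 at the transition state. The blind forecast that the transition state would be central holds: this is a central transition state.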